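`C[N:1](C)[C:8](=[O:9])/[C:3](N)=[N:2]\O`

N1-N2 has to be made and N1-C8 has to be broken in the step `C[N:1](C)[C:8](=[O:9])/[C:3](N)=[N:2]\O>>C[N:1](C)[N:2](O)[C:3](N)=[C:8]=[O:9]`. The steps of one class all share one pattern of changing bonds between the same elements; in this step a nitrogen-nitrogen bond forms, a carbon-nitrogen bond breaks, a carbon-carbon single bond becomes a double bond and a carbon-nitrogen double bond becomes a single bond; the members are steps that start from one molecule, taken from a public data set and computed anew. The class takes in which changing bonds share an atom and leaves out all else in a structure; in size the members go up to 9 non-hydrogen atoms. The reactant is an amidoxime carrying a dimethylamide group. C3 is the amidoxime carbon: it bears an amino group, stands in a double bond to N2 and is joined by a single bond to C8. N2 bears a hydroxyl group and has no bond to N1 in the reactant. C8 is the carbonyl carbon of the amide, double-bonded to O9 and singly bonded to N1, and N1 carries two methyl groups. Neither structure holds a formal charge. In the same step C3-N2 drops to a single bond and C8-C3 rises to a double bond. At the saddle point N1, C8, C3 and N2 form a ring of four atoms, and O9 lies outside it. The product is a ketene: C8 has two neighbours, C3 and O9, each joined by a double bond. The dimethylamino nitrogen N1 is now bonded to N2, which gives a hydrazine unit in which N2 bears N1, the hydroxyl group and C3, and C3 bears N2, the amino group and C8. Geometries from B3LYP-D3(BJ)/def2-SVP; on them electronic energies in the gas phase, barriers from the minimum at the reactant end of the path. The barrier of this step: 81.7 kcal/mol at B3LYP/def2-SVP; 81.1 kcal/mol at B3LYP-D3(BJ)/def2-SVP; the move, -0.6 kcal/mol. The 67 steps of its class computed alike show -0.4 kcal/mol in the median for that change, eight of ten between -1.0 kcal/mol and 0.0 kcal/mol: this step lies inside that span. -0.4 kcal/mol: so small is the class's median move between B3LYP/def2-SVP and B3LYP-D3(BJ)/def2-SVP; for a next step of this class computed alike the allowance is what matters, 0.6 kcal/mol around the barrier at B3LYP/def2-SVP with the median added; eight of ten or more of the counted steps lay inside. 0.6 kcal/mol is this step's miss with nothing added, 0.2 kcal/mol its miss with the median added (81.7 kcal/mol gives 81.3 kcal/mol, against 81.1 kcal/mol at B3LYP-D3(BJ)/def2-SVP); the second is within the allowance. This step is one of the 67 steps counted.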